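Which bonds have to be made and broken, atom label by atom label, stands in the reaction as drawn: `N#Cc1cccc([C:1]2=[C:7](Cl)[C:5](=[O:6])[C:4](=[O:10])[O:9]2)c1>>N#Cc1cccc([C:1]([C:7](Cl)=[C:5]=[O:6])=[O:9])c1.[C-:4]#[O+:10]`

As drawn, from left to right, this step is a loss of carbon monoxide from a furan-2,3-dione to an alpha-oxoketene.

What stands on each side? The left side is one molecule, `N#Cc1cccc(C2=C(Cl)C(=O)C(=O)O2)c1`. Its ring has five members, four carbons and one oxygen, and it holds two adjacent carbonyl groups and one carbon-carbon double bond. The right side is two molecules: the alpha-oxoketene `N#Cc1cccc(C(=O)C(Cl)=C=O)c1`, an open chain, and carbon monoxide, `[C-]#[O+]`.

Which bonds are gone? O9-C4 breaks, and C4-C5 breaks. Both of these bonds end at C4. With both cut, the ring is open, and C4 leaves the organic skeleton with O10 as its only partner.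

Which bonds are new? No pair of atoms that stand apart on the left side is joined on the right side. The new bonds of the drawing lie between atoms that are neighbours already. O9-C1 rises to a double bond, and C1 becomes the ketone carbon of the chain. C7-C1 drops to a single bond. C5-C7 rises to a double bond, and C5 becomes the central carbon of the ketene unit. C4-O10 rises to a triple bond, drawn with a formal negative charge on C4 and a formal positive charge on O10.

What sits at the reacting atoms? C7 carries a chlorine atom. C1 carries a benzene ring, and on that ring a cyano group stands meta to C1.

The class is one in which one molecule becomes two; energies, geometries and harmonic frequencies alike come from B3LYP-D3(BJ)/def2-SVP, gas phase; both reaction energies are taken between the separate, relaxed molecules of the two sides, the reactant side's energy being taken off the product side's; free energies are for ideal gases at 298.15 K, each species at 1 atm. A correction of -15.6 kcal/mol leads from this step's reaction energy of 27.8 kcal/mol in electronic energy to 12.2 kcal/mol in free energy. -13.0 kcal/mol is the entropy term by itself: splitting one molecule into two trades vibration for translation and rotation; zero-point energy and thermal enthalpy make up the other -2.6 kcal/mol of the correction. Over 8,144 computed steps of every class in which one molecule becomes two (up to 24 non-hydrogen atoms), the middle one of the corrections is -15.1 kcal/mol; four in five stay between -17.1 kcal/mol and -13.3 kcal/mol; for a step whose class is not counted, that gives: electronic reaction energy less 15.1 kcal/mol, margin 2.0 kcal/mol. That margin comes from the steps counted, most of which lose a small molecule, and does not hold for every class: many steps that split a molecule take off about 18 kcal/mol. For the 350 steps counted in this class alone the correction has a median of -15.7 kcal/mol and spans -16.2 kcal/mol to -14.9 kcal/mol in four cases of five; this step's own correction lies inside that range. The finer rule puts the reaction energy in free energy of a further step of the class at its electronic reaction energy less 15.7 kcal/mol, margin 0.8 kcal/mol (how far that range reaches from its median); such a margin covers the correction alone and says nothing of how accurate either reaction energy is. For this step the count of molecules alone leads to 12.7 kcal/mol, the calculation to 12.2 kcal/mol: a gap of 0.5 kcal/mol, inside the count's margin of 2.0 kcal/mol. The class's rule on this step: 27.8 kcal/mol less 15.7 kcal/mol gives 12.1 kcal/mol, 0.1 kcal/mol from the computed 12.2 kcal/mol, inside the class's margin of 0.8 kcal/mol; of the two the class's rule lands nearer. B3LYP-D3(BJ)/def2-SVP puts this step's electronic reaction energy too high: on the same geometries ωB97M-V/def2-TZVP gives +19.3 kcal/mol.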